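The question is this: for the step `C[CH:7]=[N+:9]=[N-:8].COc1ccccc1C[C:2]#[CH:3]>>COc1ccccc1C[C:2]1=[CH:3][C@H:7](C)[N:9]=[N:8]1`, how high is the barrier, how long are the two forming bonds at the transition state, and where along the path does that transition state lie?

The forecaster could see the structures, the bonds that change, the level and the medium; no number of the calculation reached it. The step drawn here, read from left to right, is a 1,3-dipolar cycloaddition of a diazo compound to an alkyne. Partner A is `C[CH:7]=[N+:9]=[N-:8]`, which bears C7, N8 and N9, and partner B is `[CH:3]#[C:2]Cc1ccccc1OC`, which bears C2 and C3. Partner A carries a methyl group and a hydrogen on C7, while N9 stands in the middle of the chain with the formal positive charge and N8 stands at its end with the formal negative charge. Partner B has a terminal triple bond: C3 bears a hydrogen, and C2 bears a methylene group that leads to a benzene ring with a methoxy group beside the point of attachment. Two bonds form, C7-C3 and N8-C2. The drawn product is a ring of five atoms. In it C2 and C3 share a double bond, N8 and N9 share a double bond, and C7 bears the methyl group and a hydrogen.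

The forecaster reasoned that diazo compounds ranked among the more reactive dipoles. It reasoned that the alkyl group on C7 would raise the filled orbital of the dipole and lower the barrier somewhat. The forecaster judged the alkyl group on the alkyne to be roughly neutral. The forecaster inferred a figure for the enthalpy barrier above the complex from these points. It thought that C7 would be the stronger nucleophilic end and that N8 would be the weaker one. The forecaster expected C7-C3 to be the shorter forming bond at the transition state and N8-C2 to be the longer one. The forecaster reasoned that a strongly exothermic ring closure should place the transition state early with both forming bonds still long.

Now the calculation, beginning with the geometry. The saddle point of the step has a single imaginary frequency of 459i cm-1. The optimised structure has C7-C3 measuring 2.24 Å at the transition state. The forecast of 2.25 Å for C7-C3 is 0.01 Å longer than the calculated value and counts as a hit. The same structure has N8-C2 measuring 2.39 Å. The forecast of 2.55 Å for N8-C2 is 0.16 Å longer than the calculated value. In the finished ring the calculation has C7-C3 measuring 1.49 Å at the product end of the path and N8-C2 measuring 1.44 Å. The motion across the saddle point divides up as follows: C7-C3 makes up 66% of the stretching of the two forming bonds in the imaginary mode, and N8-C2 makes up 34% of the stretching of the two forming bonds in the imaginary mode. Along the path the bonds change in one stage.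

Next comes the height of the step. Unless something else is named, an energy here is an enthalpy at ωB97M-V/def2-TZVP on geometries from B3LYP-D3(BJ)/def2-SVP in the gas phase and a barrier is counted from the complex of the two partners. Each partner has to be reshaped on the way to the saddle point, and the electronic distortion energy of partner A at B3LYP-D3(BJ)/def2-SVP in the gas phase, 15.3 kcal/mol, is larger than that of partner B, 7.8 kcal/mol. The enthalpy barrier is the quantity the question asks for. Level after level on the same structures (the saddle point and the minima on both sides, from B3LYP-D3(BJ)/def2-SVP), the barrier in enthalpy above the complex of the two partners in the gas phase reads 17.5 kcal/mol at B3LYP-D3(BJ)/def2-SVP, 16.3 kcal/mol at B3LYP-D3(BJ)/6-31G(d), 20.3 kcal/mol at M06-2X/6-311+G(d,p), 21.2 kcal/mol at ωB97X-D/def2-TZVP and 19.3 kcal/mol at ωB97M-V/def2-TZVP. The blind forecast of 16.5 kcal/mol for the barrier in enthalpy above the complex of the two partners at ωB97M-V/def2-TZVP//B3LYP-D3(BJ)/def2-SVP in the gas phase lies 2.8 kcal/mol under the calculated value. For the step as a whole, the calculation arrives at a -53.4 kcal/mol reaction energy at ωB97M-V/def2-TZVP//B3LYP-D3(BJ)/def2-SVP in the gas phase, in enthalpy, between the minima at the two ends of the path.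

The remaining question concerns the place of the saddle point along the path. Charges are IAO charges and bond orders are Wiberg bond orders in the IAO basis, at B3LYP-D3(BJ)/def2-SVP. The two new bonds appear as C7-C3 with a bond order of 0.30 at the transition state and N8-C2 with a bond order of 0.22. Inside the partners, the same structure has C7-N9 with a bond order of 1.31, C3-C2 with a bond order of 2.58 and N9-N8 with a bond order of 2.28. C7-C3 has covered 29% of the way to its product bond order, and N8-C2 has covered 20% of the way to its product bond order. On average the two forming bonds stand at 25% of their change in bond order. The calculation assigns the step a synchronicity of 0.83 at the transition state. The blind forecast that the transition state would be early holds: this is an early transition state.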